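Let us put on the board what the forecaster could see, and what not. It had the two drawings, `C[O:9][C:3](C)(C)[CH:4]1C[CH2:1]1` and `C[O:9][C@@H:4]1C[CH2:1][C:3]1(C)C`, the list of bonds that change, the level and the medium. It had no number from any calculation.

We read the drawings ourselves. In the reactant, C3 carries two methyl groups, the methoxy oxygen O9 and the ring carbon C4 of a three-membered ring, and C1 is a methylene carbon of that ring. In the product the ring has four members, C3 belongs to it, and O9 is on C4. Two bonds form, C3-C1 and C4-O9. Two bonds break, C4-C1 and C3-O9. The four reacting atoms make a ring of four at the saddle point.

Now the forecaster's argument. The forecaster pictured a single, highly organised transition state that should look like a tight ion pair. The forecaster reasoned that nothing in the gas phase would stabilise a true separation of charge. It expected the two methyl groups to help the carbon that gives up oxygen, and it expected the three-membered ring to help as well by donation from its bent bonds. That donation, the forecaster thought, should be what lengthens the ring bond. The forecaster argued that a neutral molecule giving up a strong carbon-oxygen bond together with a ring bond should meet a barrier above that of ordinary pericyclic steps. On the balance of the two sides, the forecaster judged that the two rings and the two ethers would trade about evenly. It concluded that the transition state should therefore be central, with both breaking bonds stretched and neither gone.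

What does the saddle point look like? The calculation gives lengths of 2.38 Å for C3-C1 and 2.00 Å for C4-O9 and 1.92 Å for C4-C1 and 2.31 Å for C3-O9 at the transition state. Before we speak of how far each bond has changed, a word on terms: by bond order is meant the Wiberg bond order in the IAO basis, by charge the IAO charge, at B3LYP-D3(BJ)/def2-SVP on the data set's geometries. For the two breaking bonds, C3-O9 has made 82% of its change in bond order at the transition state, and C4-C1 has made 62% of its change in bond order. For the two forming bonds, C3-C1 has made 31% of its change in bond order, and C4-O9 has made 29% of its change in bond order. Over the whole set, the four forming and breaking bonds have made 51% of their change in bond order on average. On the charges, the calculation puts -0.62 e on O9 and 0.19 e on C3.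

Now we need energies, and with them a convention: what follows is electronic energy at B3LYP-D3/TZVP in the gas phase wherever nothing else is named, with each barrier counted from the reactant as the data set optimised it on its own. The energies are the RGD1 data set's own, at B3LYP-D3/TZVP; the set assigned the saddle point to this reaction with a trained classifier and reports no path followed from it at a DFT level; bond orders and charges are ours, at B3LYP-D3(BJ)/def2-SVP on the data set's geometries. For the forward direction the calculation gives a barrier in electronic energy at B3LYP-D3/TZVP in the gas phase (above the reactant as the data set optimised it on its own) that comes to 77.2 kcal/mol. Between the two sides it gives a reaction energy of -4.5 kcal/mol in electronic energy at B3LYP-D3/TZVP in the gas phase (between the molecules of the two sides, each as the data set optimised it on its own). At this level the calculation makes the reaction more downhill than the roughly even trade that the forecaster expected. For the way back it gives a reverse barrier of 81.7 kcal/mol in electronic energy at B3LYP-D3/TZVP in the gas phase (above the product as the data set optimised it on its own).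

We go through the items one by one. On the ring bond: the blind forecast of 2.00 Å for C4-C1 at the transition state is 0.08 Å longer than the calculated value and counts as a hit. On the carbon-oxygen bond at C3: the forecast of 2.15 Å for C3-O9 is 0.16 Å shorter than the calculated value. On the position of the transition state: the blind forecast that the transition state would be central holds: this is a central transition state. On the barrier: the blind forecast of 40.0 kcal/mol for the barrier in electronic energy at B3LYP-D3/TZVP in the gas phase (above the reactant as the data set optimised it on its own) lies 37.2 kcal/mol under the calculated value.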